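The bonds to be made in `CC[C:1](=[CH2:4])[CH:5]=[O:8].C1C[CH:7]=[CH:6]1>>CC[C:1]1=[CH:5][O:8][C@@H:7]2CC[C@@H:6]2[CH2:4]1` are C4-C6 and O8-C7, and no bond has to be broken outright. As drawn, from left to right, this step is a hetero-Diels-Alder reaction of a heterodiene with an alkene.

The heterodiene is `CC[C:1](=[CH2:4])[CH:5]=[O:8]`, a chain of four atoms running C4, C1, C5, O8. C4 is a terminal methylene carbon, double-bonded to C1. C1 carries an ethyl group and is joined by a single bond to C5. C5 is the carbon of an aldehyde group: it bears one hydrogen and is double-bonded to O8. The alkene is `C1C[CH:7]=[CH:6]1`, cyclobutene, a drawn ring of four carbons. Its double bond is C6-C7. Each of these two carbons bears one hydrogen and one ring methylene group, and the two methylene groups are bonded to each other. Neither alkene carbon carries a substituent outside the ring.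

C4-C6 joins the methylene end of the heterodiene to one alkene carbon, and O8-C7 joins the oxygen to the other. C4-C1 drops to a single bond, C5-O8 drops to a single bond, and C6-C7 drops to a single bond. C1-C5 rises to a double bond. At the saddle point the reacting atoms form a ring of six atoms, and the shape is endo.

The product `CC[C:1]1=[CH:5][O:8][C@@H:7]2CC[C@@H:6]2[CH2:4]1` has a new six-membered ring containing oxygen, fused to the four-membered ring at C6-C7. C7 now bears O8, C6 now bears C4, and the ethyl group stays on C1.

Barriers from the separated molecules, in electronic energy, in the gas phase, on geometries optimised at B3LYP-D3(BJ)/def2-SVP. At M06-2X/def2-TZVP this step's barrier is 23.2 kcal/mol, at ωB97M-V/def2-TZVP 23.2 kcal/mol: a move by 0.0 kcal/mol. Of its class 153 steps are computed alike: for them that move has a median of +0.4 kcal/mol, and eight of ten lie between 0.0 kcal/mol and +0.8 kcal/mol: this step lies at the lower edge of that span. The class's median move, +0.4 kcal/mol, is small: what counts on a next step of this class computed alike is the allowance: the barrier at M06-2X/def2-TZVP with the median added came within 0.4 kcal/mol of the barrier at ωB97M-V/def2-TZVP in eight of ten or more of these steps. This step's own sum, 23.6 kcal/mol, misses its barrier at ωB97M-V/def2-TZVP by 0.4 kcal/mol: within the allowance.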